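`CC[CH:2]=[N+:7]=[N-:3].c1coc(C[C:5]#[CH:6])n1`

Ring to watch: five atoms, C2, N7, N3, C6 and C5, and the bonds change inside it: `CC[CH:2]=[N+:7]=[N-:3].c1coc(C[C:5]#[CH:6])n1>>CC[C@@H:2]1[N:7]=[N:3][CH:6]=[C:5]1Cc1ncco1`. Left partner, a diazo compound: C2 carries an ethyl group and one hydrogen and is double-bonded to N7, the central nitrogen, which has a formal plus charge; N3 is the terminal nitrogen, with a formal minus charge. Right partner, a terminal alkyne: C6 carries the hydrogen and C5 carries a methylene group. That methylene links C5 to an oxazole ring, at the ring carbon lying between the ring oxygen and the ring nitrogen. Two bonds form: C2-C5 closes between the diazo carbon and the inner alkyne carbon, and N3-C6 closes between the terminal nitrogen and the end carbon of the alkyne. C2-N7 drops to a single bond, and the triple bond C5-C6 drops to a double bond. New in the product is a five-membered ring, with the formal charges on N7 and N3 gone; C2 is now a saturated stereocentre holding the ethyl group and its hydrogen.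

Of this reaction's class 44 reactions are computed by us and summarised on a card (the numbers of one class's reactions, counted together); each is, as drawn, a 1,3-dipolar cycloaddition of a diazo compound to an alkyne; all of them pair a diazo compound with a terminal alkyne; for each the path counted is the one that bonds the substituted carbon of the alkyne to the carbon end of the dipole. Electronic energies throughout, at ωB97M-V/def2-TZVP//B3LYP-D3(BJ)/def2-SVP in the gas phase; barriers are measured from the separated molecules. The card's barriers have a median of 15.3 kcal/mol; eight of ten lie between 12.3 kcal/mol and 18.8 kcal/mol. For a member left out, the estimate by the others' median lies 2.6 kcal/mol from its calculated barrier on the mean; it comes within two kcal/mol for 55% of the members. For this reaction the estimate, the median of the other members, is 15.6 kcal/mol. Calculated, this reaction's barrier is 12.2 kcal/mol. That lies at the lower edge of the span of the card's middle eight tenths, within 0.1 kcal/mol of that end. At 3.4 kcal/mol too high, the estimate's miss is larger than the card's mean error of 2.6 kcal/mol. At the saddle point, C2-C5 spans 2.24 Å to 2.34 Å over the card's middle eight tenths, is estimated at 2.27 Å and calculated at 2.27 Å; N3-C6 spans 2.12 Å to 2.33 Å over the card's middle eight tenths, is estimated at 2.30 Å and calculated at 2.31 Å.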